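Which groups sit on and next to the reacting atoms? The step is drawn as `[H]/N=C1\OC[O:9][CH2:8]1>>[H][H].[H]/N=C1\OC[O+:9]=[C-:8]1`. In this step a hydrogen-hydrogen bond forms, two carbon-hydrogen bonds break and a carbon-oxygen single bond becomes a double bond; the steps of its class, steps that start from one molecule, taken from two public data sets and computed anew, all share this pattern of bonds between the same elements. Of a structure only the changing bonds, and which of them have an atom in common, decide on membership; 8 non-hydrogen atoms is the largest member's size.

What is the reactant? It is a neutral five-membered ring of three carbons and two oxygens. C8 is a ring methylene carbon that carries H8a and H8b. C8 is bonded to O9 and to the ring carbon that bears the imine group, a carbon-nitrogen double bond outside the ring with one hydrogen on its nitrogen. O9 links C8 to the other methylene carbon of the ring, which stands between the two ring oxygens.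

Which bonds change, and between which atoms? C8-H8a and C8-H8b break, and H8a-H8b forms, giving a molecule of hydrogen. C8-O9 rises to a double bond in the same step. At the saddle point C8, H8a and H8b form a ring of three atoms, and O9 lies outside it.

What is new in the second product? Its ring now has a double bond between C8 and O9. C8 bears no hydrogen and a formal negative charge, and O9 bears a formal positive charge.

In this class one molecule passes through the saddle point; level, geometries and harmonic frequencies: B3LYP-D3(BJ)/def2-SVP, gas phase; both barriers count from the minimum at the reactant end of the path. At absolute zero the vibrations still hold energy, the zero-point energy; its change up to the saddle point corrects the electronic barrier. A correction of -6.6 kcal/mol leads from this step's barrier of 87.7 kcal/mol in electronic energy to 81.1 kcal/mol with zero-point energy. Over 64 counted steps of the class: a median correction of -6.6 kcal/mol, -7.0 kcal/mol to -6.3 kcal/mol for four in five; this step's correction lies inside that range. With only the electronic barrier of a further step in hand: take off 6.6 kcal/mol, keep 0.4 kcal/mol as margin; at least four of five counted steps lay inside. For this step the median correction gives 81.1 kcal/mol, the computed barrier 81.1 kcal/mol: a gap of 0.0 kcal/mol, inside the margin.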